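The forecaster could see the drawn structures and the list of bonds that change, and it could see no number of the calculation. The step as drawn is `C[C:5](=O)[O:1]/[C:7](C)=[CH:6]\[C:2](CC#N)=[O:4]>>C[C:5](=O)[O:4]/[C:2](CC#N)=[CH:6]\[C:7](C)=[O:1]`. The step drawn here, read from left to right, is a 1,5-shift of an acyl group between the two oxygens of an enol ester of a 1,3-dicarbonyl compound.

Which atoms are involved? On the left, C5, the carbonyl carbon of the acetyl group, is bonded to O1. O1 stands on C7, which also bears a methyl group and is double-bonded to C6. C6 is joined to C2, which bears the cyanomethyl group and carries O4 as a ketone oxygen. On the right, C5 stands on O4, so O4-C5 forms and O1-C5 breaks in the same step. Across the bridge of three carbons, C2-C6 rises to a double bond and C6-C7 drops to a single bond. At the two oxygen ends, C7-O1 rises to a double bond and O4-C2 drops to a single bond. That settles what must change, and the structures say nothing more.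

What should the saddle point look like? The forecaster pictured C5 bound to O1 and O4 at once within a cyclic arrangement. The forecaster reasoned that the two sides were the same kind of molecule, differing only in which end carried the methyl group and which the cyanomethyl group. A pair so alike should give a transition state close to symmetric, with C5 roughly midway between the two oxygens. The forecaster concluded that the transition state would be central.

How long should the two partial bonds be? Both were expected to be long. The forecaster judged that the forming O4-C5 would be marginally shorter than the breaking O1-C5, because the acetyl carbon would be pyramidalizing toward a tetrahedral-like arrangement.

How hard should the passage be? The forecaster reasoned that the barrier would come from the partial loss of the ester group's delocalisation and from the cost of the cyclic array. It expected an unassisted move of this kind to be moderately demanding.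

Now the energies. Energies are given in electronic energy at B3LYP-D3(BJ)/def2-TZVP//B3LYP-D3(BJ)/def2-SVP in the gas phase, unless something else is named, and a barrier is counted from the reactant at its lowest located minimum. Between the two ends of the step the calculation places a reaction energy of 1.3 kcal/mol in electronic energy between the separate, relaxed molecules of the two sides at B3LYP-D3(BJ)/def2-TZVP//B3LYP-D3(BJ)/def2-SVP in the gas phase. The climb to the saddle point comes out as a barrier of 12.9 kcal/mol in electronic energy above the reactant at its lowest located minimum at B3LYP-D3(BJ)/def2-TZVP//B3LYP-D3(BJ)/def2-SVP in the gas phase. The blind forecast of 27.0 kcal/mol for the barrier in electronic energy above the reactant at its lowest located minimum at B3LYP-D3(BJ)/def2-TZVP//B3LYP-D3(BJ)/def2-SVP in the gas phase came out 14.1 kcal/mol too high.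

What of the two partial bonds? The path runs between O1-C5 measuring 1.39 Å at the reactant end of the path and O4-C5 measuring 1.40 Å at the product end of the path. The optimised saddle point has O4-C5 measuring 1.76 Å at the transition state. The forecast of 1.92 Å for O4-C5 came out 0.16 Å too long. The bond to the other oxygen comes in with O1-C5 measuring 1.78 Å. The forecast of 1.96 Å for O1-C5 came out 0.18 Å too long. O4-C5 at the transition state, 1.76 Å, and O1-C5, 1.78 Å, are about the same.

That leaves the look of the transition state. Charges are IAO charges and bond orders are Wiberg bond orders in the IAO basis, at B3LYP-D3(BJ)/def2-SVP. The two bonds to the migrating carbon stand at O4-C5 with a bond order of 0.45 at the transition state and O1-C5 with a bond order of 0.44. The carbon-oxygen bonds of the bridge show C7-O1 with a bond order of 1.44 and O4-C2 with a bond order of 1.39. Its carbon-carbon bonds show C2-C6 with a bond order of 1.40 and C6-C7 with a bond order of 1.31. On the oxygen that gives up the acetyl group the calculation has -0.33 e on O1 at the reactant end of the path and -0.39 e on O1 at the transition state. The oxygen that takes it up carries -0.43 e on O4 at the reactant end of the path and -0.40 e on O4 at the transition state. The migrating carbon has 0.54 e on C5 at the reactant end of the path and 0.55 e on C5 at the transition state. O4-C5 has made 47% of its change in bond order. O1-C5 has made 55% of its change in bond order. On average the two forming and breaking bonds stand at 51% of their change in bond order. Along the path the bonds change in one stage. The blind forecast that the transition state would be central holds: this is a central transition state.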